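`C1C[C:4](=[O+:9][O-:7])C1.COC(=O)CCC[SH:1]`

Notes to self: thiol plus carbonyl oxide, what "the barrier" actually means here.

One partner holds a four-membered carbon ring. C4 belongs to that ring and has two ring carbons as neighbours, and it is double-bonded to O9. O9 carries a formal positive charge and is joined to O7, which carries a formal negative charge. The other partner has S1 bearing H1, and on its other side a chain of three methylene groups that ends in an ester group.

As drawn: `C1C[C:4](=[O+:9][O-:7])C1.COC(=O)CCC[SH:1]>>COC(=O)CCC[S:1][C:4]1([O:9][OH:7])CCC1`

C4-S1 forms, O7-H1 forms, S1-H1 breaks, and C4-O9 drops to a single bond.

As drawn, from left to right, this step is an addition of the S-H bond of a single thiol molecule across a carbonyl oxide, computed in the gas phase.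

So what do I need to pin down? How high is the saddle point above the complex of the two partners? Which number do I get when the kind of energy changes? And what happens to it with another level or another medium?

Unless the sentence names something else, read every energy as electronic energy at ωB97M-V/def2-TZVP on geometries from B3LYP-D3(BJ)/def2-SVP in the gas phase and every barrier as measured from the complex of the two partners.

The bare number is a 4.0 kcal/mol barrier in electronic energy above the complex of the two partners at ωB97M-V/def2-TZVP//B3LYP-D3(BJ)/def2-SVP in the gas phase. With zero-point energy included, the saddle point stands at a 3.8 kcal/mol barrier in electronic energy with zero-point energy above the complex of the two partners at ωB97M-V/def2-TZVP//B3LYP-D3(BJ)/def2-SVP in the gas phase. The enthalpy version is a 3.0 kcal/mol barrier in enthalpy above the complex of the two partners at ωB97M-V/def2-TZVP//B3LYP-D3(BJ)/def2-SVP in the gas phase. Moving on to free energy, the calculation has a 5.1 kcal/mol barrier in free energy (harmonic, 1 atm) above the complex of the two partners at ωB97M-V/def2-TZVP//B3LYP-D3(BJ)/def2-SVP in the gas phase.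

The treatment of low modes after Grimme gives each vibration an entropy between that of a harmonic oscillator and that of a free rotor, closer to the rotor the softer the vibration, while zero-point energy and enthalpy stay harmonic. In that treatment the saddle point stands at a 4.8 kcal/mol barrier in free energy (low modes after Grimme, 1 atm) above the complex of the two partners at ωB97M-V/def2-TZVP//B3LYP-D3(BJ)/def2-SVP in the gas phase.

The standard state comes next, with a 5.1 kcal/mol barrier in free energy (harmonic, 1 M) above the complex of the two partners at ωB97M-V/def2-TZVP//B3LYP-D3(BJ)/def2-SVP in the gas phase.

Now the same geometries under other levels. On the geometries optimised at B3LYP-D3(BJ)/def2-SVP, the saddle point's and those of the minima on both sides, the barrier in electronic energy above the complex of the two partners in the gas phase comes to 1.7 kcal/mol at B3LYP-D3(BJ)/def2-SVP, 3.4 kcal/mol at B3LYP/6-31G(d), 2.5 kcal/mol at B3LYP-D3(BJ)/6-31G(d), 1.5 kcal/mol at PBE0-D3(BJ)/def2-TZVP and 4.0 kcal/mol at ωB97M-V/def2-TZVP.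

Continuum solvent goes at the end of these notes. On the acetonitrile side, going from the gas phase to a conductor-like polarizable continuum model of acetonitrile at B3LYP-D3(BJ)/def2-SVP, in electronic energy, raises the barrier, counted from the complex of the two partners, by 1.2 kcal/mol, and going from the gas phase to the SMD (solvation model based on density) continuum model of acetonitrile at B3LYP-D3(BJ)/def2-SVP, in electronic energy, moves the barrier, counted from the complex of the two partners, by 0.9 kcal/mol: the two values count as about the same. On the toluene side, going from the gas phase to a conductor-like polarizable continuum model of toluene at B3LYP-D3(BJ)/def2-SVP, in electronic energy, moves the barrier, counted from the complex of the two partners, by 0.7 kcal/mol: the two values count as about the same, and going from the gas phase to the SMD (solvation model based on density) continuum model of toluene at B3LYP-D3(BJ)/def2-SVP, in electronic energy, moves the barrier, counted from the complex of the two partners, by 0.4 kcal/mol: the two values count as about the same.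

Where does the step lead? The path has a reaction energy of -35.0 kcal/mol in electronic energy between the minima at the two ends of the path at B3LYP-D3(BJ)/def2-SVP in the gas phase.

It also has a reaction energy of -38.7 kcal/mol in electronic energy between the minima at the two ends of the path at ωB97M-V/def2-TZVP//B3LYP-D3(BJ)/def2-SVP in the gas phase.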